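We begin with the bonds that change, and we put the whole step on the board: `[Ni:1]([Br:5])([CH2:4][CH2:3]c1ncc(C(NCc2c(cccc2)C)=O)nc1)<-[C:2]1N(C)C(=C(C)N1C)C>>[NiH:1]<-1(<-[C:2]2N(C(C)=C(N2C)C)C)([Br:5])<-[CH2:4]=[CH:3]1c1cnc(cn1)C(=O)NCc1ccccc1C`. By the drawing, Ni1-H3 forms while C3-H3 breaks; C3 joins Ni1 as part of the bound alkene. What happens here is a beta-hydride elimination at nickel. We now read the metal and what it carries. The ligands on Ni1 at the start include a tetramethyl imidazolylidene carbene and bromide. A neural network potential named OrbMol v2 supplied coordinates and energies. C4 is bonded to Ni1 and to C3, and C3 carries a six-membered pyrazine ring. That ring holds an amide, whose nitrogen bears a benzyl group with a methyl on its benzene ring. It is not drawn, but at the start H3 and C3 are already held by Ni1, an agostic contact.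

The forecaster was given the drawing, the kind of step, the method and a note on the starting form, and no number. The forecaster read the start as a low-spin divalent nickel centre, roughly square planar, with the agostic C3-H3 bond filling the fourth site. It reasoned that, with H3 already touching Ni1, the price of opening a site had been paid in the starting minimum, leaving only a short hydrogen shift from C3 to Ni1 and a small barrier. The electron-poor pyrazine on C3, further withdrawn by its amide, was taken to weaken the C3-H3 bond a little, to stabilise the developing alkene and to make that alkene a better acceptor of electrons from the metal, helping both the saddle point and the end, while the distant benzyl amide was given almost no role. C4 was seen as beginning opposite the strongly donating carbene, a strained pairing of strong donors, and the change to a weaker alkene donor at that position as relief, with H3 ending comfortably opposite bromide. These gains were thought to offset much of the cost of trading a carbon-hydrogen bond and a nickel-carbon bond for a nickel-hydrogen bond and a pi bond, leaving the end only mildly uphill. The saddle point was placed late in the hydrogen transfer, with Ni1-H3 already near a full bond.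

Now we turn to the calculation and follow the atoms along the step. All three points were computed with paired spins, as a singlet. Where does H3 sit as it travels? At the start Ni1-H3 is 1.65 Å, at the saddle point 1.45 Å, at the end 1.45 Å, and C3-H3 is 1.20 Å at the start. Next we take the carbon chain on the metal. Ni1-C3 is 2.12 Å at the start, and Ni1-C4 is 1.88 Å at the start and 1.99 Å in the transition structure. C4-C3 moves from 1.49 Å through 1.40 Å at the saddle point to 1.36 Å. Then we look at the other atoms on Ni1, the carbene carbon C2 and the bromide Br5. At the saddle point Ni1-C2 comes to 1.90 Å; it is 1.95 Å at the start and 1.86 Å at the end; Ni1-Br5 measures 2.36 Å at the saddle, against 2.30 Å at the start and 2.39 Å at the end. On Ni1, C4 lies opposite C2 at the start and the former H3 opposite Br5 at the end; rearranged forms were left out. The saddle-point length of C3-H3 is left out, as the method fixes it less well. We check the hydrogen against the forecast. The guess of 1.48 Å for Ni1-H3 at the saddle point turned out 0.03 Å too long.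

OrbMol v2 imitates ωB97M-V/def2-TZVPD; a small network trained at that level on similar steps corrected its electronic energies. We write the energies on the board beside the drawing. The scale is gas-phase electronic energy, from the starting form. The step passes through a saddle point 3.4 kcal/mol above the start. One starting conformer stands behind the barrier. The step ends 1.7 kcal/mol above its start. We set both figures against the forecast. The guess of 7.0 kcal/mol for the barrier lay 3.6 kcal/mol too high, and on the end minus the start the forecaster offered 4.0 kcal/mol, which is 2.3 kcal/mol too high. One barrier of the step, forward or back, lies near the method's error. The electronic energies include no zero-point energy, while a hydrogen moves in this step.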